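`C[C:1]1([C:3](=O)O)NN[C:4](=O)[O:8]1`

A methyl group and a carboxylic acid group sit on C1, and a carbonyl oxygen sits on C4, in this reaction: `C[C:1]1([C:3](=O)O)NN[C:4](=O)[O:8]1>>C[C:1](NN[C:4](=O)[C:3](=O)O)=[O:8]`.

The steps classed with this one are steps that start from one molecule, taken from two public data sets and computed anew; they share one pattern of bonds with it: a carbon-carbon bond forms, a carbon-carbon bond breaks, a carbon-oxygen bond breaks and a carbon-oxygen single bond becomes a double bond. Of a structure only the changing bonds, and which of them have an atom in common, decide on membership; 10 non-hydrogen atoms is the largest member's size.

What is the starting molecule? It is a five-membered ring of C1, O8, C4 and two nitrogen atoms, and each nitrogen bears a hydrogen. The two nitrogens are bonded to each other, one of them to C1 and the other to C4. O8 links C1 and C4 on the other side of the ring.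

What surrounds each atom that reacts? C1 has four non-hydrogen neighbours: the methyl carbon, C3, a ring nitrogen and O8. C3 is the carbon of the carboxylic acid group and bears a carbonyl oxygen and a hydroxyl group. C4 has three neighbours: its carbonyl oxygen, a ring nitrogen and O8. O8 has two, C1 and C4.

Which bonds change? C3-C1 breaks and C3-C4 forms. C4-O8 breaks, and the five-membered ring opens. C1-O8 rises to a double bond. At the saddle point these bonds belong to a ring of four atoms: C1, C3, C4 and O8.

What is new in the product? The product is an open chain. The new bond C3-C4 joins two carbonyl carbons. C4 now bears C3, and C1 now bears O8 as a carbonyl oxygen, beside its methyl group and its nitrogen.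

Both barriers count from the minimum at the reactant end of the path, at B3LYP-D3(BJ)/def2-SVP in the gas phase, with geometries and harmonic frequencies of that level; in this class one molecule passes through the saddle point. The energy that vibrations keep at absolute zero, the zero-point energy, differs between starting point and saddle point: that difference is added to the electronic barrier. The electronic barrier of this step, 72.2 kcal/mol, becomes 68.8 kcal/mol with zero-point energy: the correction amounts to -3.4 kcal/mol. Four in five of 101 counted steps of the class show a correction from -4.4 kcal/mol to -2.2 kcal/mol, median -3.2 kcal/mol; this step's correction lies inside that range. To estimate a further step of this class, take 3.2 kcal/mol off its electronic barrier and expect to be within 1.2 kcal/mol, as for at least four in five counted steps. The rule's answer for this step is 69.0 kcal/mol, the calculated barrier 68.8 kcal/mol; they part by 0.2 kcal/mol: inside the margin.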